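`C[C@@H:5]1[O:2][CH:1]=[C:3]1OC(F)(F)F`

O2-C5, O2-C1, C3-C5 and C1-C3: which of these have to be made or broken in `C[C@@H:5]1[O:2][CH:1]=[C:3]1OC(F)(F)F>>C/[CH:5]=[C:3](\OC(F)(F)F)[CH:1]=[O:2]`?

As drawn, from left to right, this step is a four-electron ring opening of a 2H-oxete.

One bond breaks, O2-C5, and no new pair of atoms is joined. O2-C1 rises to a double bond, C3-C5 rises to a double bond, and C1-C3 drops to a single bond.

What is the reactant? It is a four-membered ring of C1, O2, C5 and C3, with its one double bond between C1 and C3.

What sits at the reacting atoms? C5 carries a methyl group and a hydrogen, and it is the stereocentre of the reactant. C1 carries a hydrogen. C3 carries a trifluoromethoxy group, bound through that group's oxygen.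

What is the product? It is an open chain, an aldehyde with its carbonyl carbon at C1 and an alkene next to that carbon. As drawn, the methyl group on C5 and the trifluoromethoxy group on C3 stand on the same side of the alkene.

One level serves throughout, B3LYP-D3(BJ)/def2-SVP, and the energies are electronic; nothing was optimised in a solvent model: the gas-phase geometries are kept, and the energy in such a model is computed on them as they are; a barrier is counted from the reactant at its lowest located minimum.

The barrier of this step is 21.1 kcal/mol in a conductor-like polarizable continuum model of acetonitrile, 21.3 kcal/mol in the SMD (solvation model based on density) continuum model of acetonitrile, a shift of +0.2 kcal/mol with the change of model.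

Among the steps counted for the class, 318 in all, the median of the shifts is +0.3 kcal/mol, and +0.1 kcal/mol to +0.5 kcal/mol is the span of eight in ten; this step is one of the counted; it lies within that span.

For a further step that belongs to this class, to get the barrier in the SMD model of acetonitrile, add 0.3 kcal/mol to the one in the conductor-like model of acetonitrile; the margin on that is 0.2 kcal/mol (so far does the span reach from its median); the margin is on the shift alone, not on how true either model is; at 0.2 kcal/mol the margin is over half of the median's 0.3 kcal/mol: the rule says which way the barrier shifts rather than how far.

With this step's own numbers the rule reads 21.1 kcal/mol plus 0.3 kcal/mol, or 21.4 kcal/mol; the calculation in the SMD model of acetonitrile gives 21.3 kcal/mol; the two lie 0.1 kcal/mol apart, inside the margin; the barrier in the conductor-like model of acetonitrile, left as it is, lies 0.2 kcal/mol from the value computed in the SMD model of acetonitrile.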